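`N[C:3](=O)[CH:8](O)[CH3:5]`

The ring in which the bonds change has four atoms at the saddle point, C3, C8, C5 and H5, and the reaction around it is `N[C:3](=O)[CH:8](O)[CH3:5]>>O[CH:8]=[CH2:5].N[CH:3]=O`. In this step, as in every member of its class, a carbon-hydrogen bond forms, a carbon-carbon bond breaks, a carbon-hydrogen bond breaks and a carbon-carbon single bond becomes a double bond; the members are steps that start from one molecule, all from two public data sets and recomputed here. The class takes in which changing bonds share an atom and leaves out all else in a structure; in size the members go up to 10 non-hydrogen atoms. The starting molecule is lactamide, a chain of three carbons with a primary amide at one end and a methyl group at the other. C3 is the amide carbon: it carries a doubly bonded oxygen and an amino group, and its remaining bond runs to C8. C8 is the middle carbon of the chain, and it bears a hydroxyl group and one hydrogen beside its bonds to C3 and C5. C5 is the methyl carbon, with three hydrogens, and H5 is one of these. H5 therefore stands on one end of the chain, and C3 is the other end, with C8 between them. The C5-H5 bond breaks and the C3-H5 bond forms. The C8-C3 bond breaks, which parts the chain between the middle carbon and the amide carbon. The C8-C5 bond rises to a double bond. Two molecules result. One is vinyl alcohol, whose new feature is the double bond between C8 and C5, with two hydrogens now on C5. The other is formamide, in which C3 now bears the former H5 in place of C8. The two barriers are taken from the minimum at the reactant end of the path; one level serves throughout, B3LYP-D3(BJ)/def2-SVP, for geometries and harmonic frequencies too; free energies are for an ideal gas at 1 atm, 298.15 K; in this class one molecule passes through the saddle point. A free energy of activation holds more than the electronic barrier: the changes in zero-point energy and thermal enthalpy, and the entropy change times minus the temperature. The electronic barrier of this step, 96.3 kcal/mol, becomes 94.7 kcal/mol in free energy: the correction amounts to -1.6 kcal/mol. -3.1 kcal/mol is the median correction over 270 of the class's steps, and -6.1 kcal/mol to -2.0 kcal/mol holds four in five of them; the step told here lies over that range. To estimate a further step of this class, take 3.1 kcal/mol off its electronic barrier and expect to be within 3.0 kcal/mol, as for at least four in five counted steps. On this step the rule predicts 93.2 kcal/mol, the calculation finds 94.7 kcal/mol, 1.5 kcal/mol away, inside the margin; the margin is the greater distance from the median to an end of the range, so a step past the end nearer the median may still fall inside it.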